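`CC[N+:1](=[CH2:6])[O-:8].NC(=O)[CH:9]=[CH2:3]>>CC[N:1]1[CH2:6][CH2:3][C@@H:9](C(N)=O)[O:8]1`

`C=CC[N+:1](=[CH2:6])[O-:8].NC(=O)[CH:9]=[CH2:3]>>C=CC[N:1]1[CH2:6][CH2:3][C@H:9](C(N)=O)[O:8]1`

One class holds both reactions shown: taken from left to right as drawn, either one is a 1,3-dipolar cycloaddition of a nitrone to an alkene.

The single change between the two structures lies on N1: the ethyl member carries an ethyl group there, the allyl member an allyl group. The left-hand side of each reaction holds two separate molecules. One is the nitrone, in which N1 bears a positive formal charge, O8 a negative one, and N1 is doubly bonded to C6. The other is the alkene, with a C3-C9 double bond and a carbamoyl group on C9. The right-hand side of each reaction holds one neutral molecule, built around a five-membered ring of N1, C6, C3, C9 and O8. Two bonds stand there that the left-hand side lacks: C6-C3 and O8-C9. C6-N1 drops to a single bond, and C3-C9 drops to a single bond. No connection between atoms is lost. The varied group is bonded directly to N1 on both sides, an atom whose bonds change: on the left it sits on the charged nitrogen of the nitrone, on the right on the ring nitrogen. In the allyl member, one methylene carbon separates the group's own carbon-carbon double bond from N1, and that double bond is drawn alike on both sides.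

A difference of 1.0 kcal/mol or less is too close to call; above that, the lower reaction energy is the more negative or less positive one; at neither level is a structure relaxed again: reactants and products stand as optimised at B3LYP-D3(BJ)/def2-SVP; what is compared throughout is the electronic reaction energy in the gas phase; a reaction energy is, for both members, the difference between the separate, relaxed molecules of the two sides, left-hand side subtracted from right-hand side.

For the reaction energy at M06-2X/def2-TZVP the calculation returns -36.2 kcal/mol for the ethyl member and -38.1 kcal/mol for the allyl member, so that the allyl member lies 1.9 kcal/mol lower.

At ωB97M-V/def2-TZVP the ethyl member shows a reaction energy of -37.3 kcal/mol, the allyl member one of -38.8 kcal/mol; the two differ by 1.5 kcal/mol, with the allyl member the lower.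

The difference, the allyl member's reaction energy less the ethyl member's, is itself a reaction energy: that of a formal exchange, the allyl member's reaction run forwards and the ethyl member's run backwards.

Putting ωB97M-V/def2-TZVP in place of M06-2X/def2-TZVP shifts the ethyl member's reaction energy by -1.1 kcal/mol and the allyl member's by -0.7 kcal/mol; the difference reads -1.9 kcal/mol at M06-2X/def2-TZVP and -1.5 kcal/mol at ωB97M-V/def2-TZVP and so changes by 0.4 kcal/mol.

For this class the count runs over 278 pairs, which draw on 342 reactions: signs aside, the median is 1.5 kcal/mol for a reaction energy's shift and 0.4 kcal/mol for a difference's change, and 0.6 kcal/mol bounds the change in eight pairs out of ten; a lower member can be named at M06-2X/def2-TZVP in 182 pairs: at ωB97M-V/def2-TZVP the same member is lower in 168, the other in none, and the call is too close in 14; that count includes this pair.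

Given a further pair from this class, the difference at M06-2X/def2-TZVP serves as the estimate at ωB97M-V/def2-TZVP, to within 0.6 kcal/mol eight times out of ten; the ranking is kept in 168 of 182 ranked pairs; for a single reaction energy the median shift is 1.5 kcal/mol, two times the difference's 0.4 kcal/mol or more; the accuracy of either level is not what these counts test.

Held against that rule, this pair's difference changes by 0.4 kcal/mol, within the rule's 0.6 kcal/mol; and the allyl member keeps the lower reaction energy from M06-2X/def2-TZVP to ωB97M-V/def2-TZVP.

How often such an estimate holds was counted on some computed cases of the class; for further cases it may hold less often.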